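Here is the step, and you start with what sits on its reacting atoms: `C[C:5]#[N+:1][S-:7].C/[CH:9]=[N:8]/C>>C[C:5]1=[N:1][S:7][C@@H:9](C)[N:8]1C`. As drawn, from left to right, this step is a 1,3-dipolar cycloaddition of a nitrile sulfide to an imine. Take the nitrile sulfide `C[C:5]#[N+:1][S-:7]`. What does C5 carry? A methyl group, and a triple bond to N1, which bears the positive formal charge; N1 is bonded to S7, which bears the negative one. Now the imine `C/[CH:9]=[N:8]/C`. C9 carries a methyl group and a hydrogen and is double-bonded to N8, and N8 carries a methyl group of its own. What do you get on the other side? The product `C[C:5]1=[N:1][S:7][C@@H:9](C)[N:8]1C` is a five-membered ring with one sulfur and two nitrogens in it, and it bears no formal charges. Which bonds are new? You can point to C5-N8 and S7-C9. And which are gone? You will find no atom pair parted: N8-C9 drops to a single bond, and C5-N1, triple in the reactant, is double in the product. C9 is a stereocentre in the product, drawn with one defined configuration. A reaction energy is the difference between the separate, relaxed molecules of the two sides; both levels are run on one set of geometries, from B3LYP-D3(BJ)/def2-SVP; the comparison is of electronic energies in the gas phase. At B3LYP-D3(BJ)/def2-SVP this step's reaction energy is -40.5 kcal/mol; at B3LYP-D3(BJ)/def2-TZVP it is -36.5 kcal/mol; that is a shift of +4.0 kcal/mol. For this class (69 counted steps), the shift has a median of +5.1 kcal/mol, eight of ten from +3.6 kcal/mol to +6.6 kcal/mol; this step, one of those counted, lies inside that span. Given a further step of the class, the class's rule gives its reaction energy at B3LYP-D3(BJ)/def2-TZVP as the one at B3LYP-D3(BJ)/def2-SVP plus 5.1 kcal/mol, allowing 1.5 kcal/mol (how far the span above reaches from its median); such a margin covers the move from one level to the other and says nothing of the error left at the second. This step by the rule: -40.5 kcal/mol plus 5.1 kcal/mol comes to -35.4 kcal/mol, where B3LYP-D3(BJ)/def2-TZVP gives -36.5 kcal/mol, 1.1 kcal/mol away, inside the margin.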